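Groups first, straight off the drawing `CC[N+:3](=[CH2:9])[O-:6].NC(=O)[CH:7]=[CH2:2]>>CC[N:3]1[CH2:9][CH2:2][C@@H:7](C(N)=O)[O:6]1`: an ethyl group sits on N3, the middle atom of the nitrone, and a carbamoyl group sits on C7 of the alkene. As drawn, from left to right, this step is a 1,3-dipolar cycloaddition of a nitrone to an alkene. The nitrone has three atoms in a row: C9, N3 and O6. C9 is a methylene end, double-bonded to N3; N3 carries the formal positive charge, and O6, singly bonded to N3, carries the formal negative one. The alkene is an amide with its double bond between C2 and C7: C2 is a methylene end, and C7 carries one hydrogen besides the carbamoyl group. Two bonds form: C9-C2 joins the two methylene ends, and O6-C7 joins the nitrone oxygen to the carbon bearing the carbamoyl group. C9-N3 drops to a single bond, and C2-C7 drops to a single bond. The formal charges on N3 and O6 are gone in the product. That product has a five-membered ring, running N3, C9, C2, C7, O6 and back to N3. C7 is a stereocentre there, drawn with one configuration. A barrier is counted from the separated molecules; the geometries are those optimised in the gas phase, and a solvent model enters by single-point energies on them; the barriers told here are electronic energies, all at B3LYP-D3(BJ)/def2-SVP. From a conductor-like polarizable continuum model of acetonitrile to the SMD (solvation model based on density) continuum model of acetonitrile this step's barrier goes from 4.7 kcal/mol to 3.7 kcal/mol: the change of model shifts the barrier by -1.0 kcal/mol. With 513 steps of this class counted, the median shift of the barrier is -0.6 kcal/mol; eight of ten lie between -1.0 kcal/mol and -0.1 kcal/mol; this step, itself counted, lies at the lower edge of that span. When a further step of the class is taken up, the estimate of the barrier in the SMD model of acetonitrile is the value in the conductor-like model of acetonitrile less 0.6 kcal/mol; the margin on that is 0.5 kcal/mol, the span's greatest distance from the median; the margin is on the shift alone, not on how true either model is; more than half of the median shift is margin here (0.5 kcal/mol of 0.6 kcal/mol): the direction carries to a further step, the size much less so. For the step at hand, 4.7 kcal/mol less 0.6 kcal/mol gives 4.1 kcal/mol; computed in the SMD model of acetonitrile, the barrier is 3.7 kcal/mol, a distance of 0.4 kcal/mol, inside the margin; the barrier in the conductor-like model of acetonitrile, left as it is, lies 1.0 kcal/mol from the value computed in the SMD model of acetonitrile.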